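What does swapping the methylthio group on the alkyne for a trifluoromethyl group do to the barrier of this ring closure?

Begin with the drawing. The ring partner in both reactions is `CO[c:1]1c(=O)o[cH:5][cH:8][cH:2]1`. The methoxy group sits on C1, and the ring oxygen sits on C5. The alkynes are `CS[C:9]#[CH:3]` and `FC(F)(F)[C:9]#[CH:3]`: C3 carries a hydrogen, and C9 carries the group that varies. The methylthio reaction is drawn as `CO[c:1]1c(=O)o[cH:5][cH:8][cH:2]1.CS[C:9]#[CH:3]>>CO[C@@:1]12C(=O)O[C@@H:5]([CH:8]=[CH:2]1)[C:9](SC)=[CH:3]2`, and the trifluoromethyl reaction as `CO[c:1]1c(=O)o[cH:5][cH:8][cH:2]1.FC(F)(F)[C:9]#[CH:3]>>CO[C@@:1]12C(=O)O[C@@H:5]([CH:8]=[CH:2]1)[C:9](C(F)(F)F)=[CH:3]2`. Two bonds form, C1-C3 and C5-C9, and a bridged bicyclic lactone results. The group that varies stands directly on C9, an atom that gains a bond.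

From these structures one would expect the ring to act as a cyclic diene. The forecaster reasoned that the methoxy group on C1 would push electron density into the ring and raise its highest occupied orbital. It expected the easiest reaction with an electron-poor alkyne, one with a low-lying empty orbital. The forecaster thought the trifluoromethyl group would withdraw strongly and lower that orbital. It argued that sulfur would donate into the triple bond and give a poorer match with the methoxy ring. It expected sulfur's soft, polarizable character to offset part of that mismatch. The forecaster concluded that the trifluoromethyl alkyne would have the lower barrier by a moderate margin.

For the energies, the level is ωB97M-V/def2-TZVP//B3LYP-D3(BJ)/def2-SVP in the gas phase and the energies are given in electronic energy, unless something else is named; a barrier is counted from the separated molecules. The blind forecast that the trifluoromethyl member would have the lower barrier holds: the barrier in electronic energy above the separated molecules at ωB97M-V/def2-TZVP//B3LYP-D3(BJ)/def2-SVP in the gas phase for the methylthio member, 20.1 kcal/mol, is higher than that for the trifluoromethyl member, 17.9 kcal/mol. On the size of the difference, the blind forecast of 3.0 kcal/mol for the gap by which the trifluoromethyl member would lie below the other, both barriers taken in electronic energy above the separated molecules at ωB97M-V/def2-TZVP//B3LYP-D3(BJ)/def2-SVP in the gas phase, came out 0.8 kcal/mol too large, which counts as a hit.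

The barrier in electronic energy above the separated molecules at ωB97M-V/def2-TZVP//B3LYP-D3(BJ)/def2-SVP in the gas phase of the methylthio member lies 2.2 kcal/mol above that of the trifluoromethyl member. Beside that, the barrier in electronic energy above the separated molecules at B3LYP-D3(BJ)/def2-SVP in the gas phase for the methylthio member, 14.9 kcal/mol, is higher than that for the trifluoromethyl member, 12.5 kcal/mol. The step ends in the bridged products `CO[C@]12C=C[C@H](OC1=O)C(SC)=C2` and `CO[C@]12C=C[C@H](OC1=O)C(C(F)(F)F)=C2`, and the reaction energy in electronic energy between the separate, relaxed molecules of the two sides at ωB97M-V/def2-TZVP//B3LYP-D3(BJ)/def2-SVP in the gas phase for the trifluoromethyl member, -43.7 kcal/mol, is lower than that for the methylthio member, -39.4 kcal/mol.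

Now look inside the two transition states. By bond order is meant the Wiberg bond order in the IAO basis, by charge the IAO charge, at B3LYP-D3(BJ)/def2-SVP. The transition state is early in both members, and the two members are about the same in the share of its change in bond order that C1-C3 has made, the share of its change in bond order that C5-C9 has made, the charge on C1 and the charge on C5, all at the transition state. What remains to inspect are the two alkyne carbons. Take the atom that carries the group: the charge on C9 at the transition state of the trifluoromethyl member, -0.10 e, is more positive than that at the transition state of the methylthio member, -0.20 e. At the other alkyne carbon, the charge on C3 at the transition state of the methylthio member, -0.27 e, is more negative than that at the transition state of the trifluoromethyl member, -0.19 e.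

Which way does the charge on C3 at the transition state go with the barrier?

In this pair the lower barrier in electronic energy above the separated molecules at ωB97M-V/def2-TZVP//B3LYP-D3(BJ)/def2-SVP in the gas phase goes with the less negative charge on C3 at the transition state.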